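The formyl member is `N#CC[C:5]#[N+:6][S-:7].C[C:2](C)=[CH:9]C=O>>C[C:2]1(C)[C:5](CC#N)=[N:6][S:7][C@H:9]1C=O`, and the oxazol-2-yl member is `N#CC[C:5]#[N+:6][S-:7].C[C:2](C)=[CH:9]c1ncco1>>C[C:2]1(C)[C:5](CC#N)=[N:6][S:7][C@@H:9]1c1ncco1`. As drawn, from left to right, either reaction is a 1,3-dipolar cycloaddition of a nitrile sulfide to an alkene.

The two reactions differ in a single group, the one on C9. The formyl member carries there a formyl group, an aldehyde function whose carbon is bonded directly to C9. The oxazol-2-yl member carries an oxazol-2-yl ring, a five-membered ring of three carbons, one nitrogen and one oxygen, bonded to C9 through the carbon between its nitrogen and its oxygen. The nitrile sulfide is the same molecule in both reactions: a chain of C5, N6 and S7 with a triple bond C5-N6, a formal positive charge on N6 and a formal negative charge on S7. C5 bears a cyanomethyl group, a methylene carrying a cyano group. In the alkene partner, C2 bears two methyl groups and is double-bonded to C9, which bears one hydrogen and the varied group. Two bonds form in each reaction, C5-C2 and S7-C9. C2-C9 drops to a single bond, and C5-N6 is drawn double in the product. The varied group sits directly on a reacting atom: C9 is one end of the new bond S7-C9. Each product is a neutral five-membered ring with one sulfur and one nitrogen in it. The ring runs through C2, C5, N6, S7 and C9, and the cyanomethyl group stays on C5.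

Each structure is the one optimised at B3LYP-D3(BJ)/def2-SVP, whatever the level of its energy; the barriers are told in electronic energy, in the gas phase; a gap is called only where it is larger than 1.0 kcal/mol; for either member a barrier is the height above the separated molecules. The barriers at B3LYP/def2-SVP are 14.0 kcal/mol for the formyl member and 15.2 kcal/mol for the oxazol-2-yl member; between the two lies a gap of 1.2 kcal/mol, the formyl member being the lower. For the formyl member the barrier at B3LYP-D3(BJ)/def2-SVP is 2.6 kcal/mol, for the oxazol-2-yl member it is 3.4 kcal/mol; at 0.8 kcal/mol apart the two are too close to call. From B3LYP/def2-SVP to B3LYP-D3(BJ)/def2-SVP the formyl member's barrier moves by -11.4 kcal/mol and the oxazol-2-yl member's by -11.8 kcal/mol; taken as the oxazol-2-yl member's barrier less the formyl member's, the gap is +1.2 kcal/mol at B3LYP/def2-SVP and +0.8 kcal/mol at B3LYP-D3(BJ)/def2-SVP, a move of 0.4 kcal/mol. With 522 pairs of 364 reactions of this class counted, a gap moves by 0.6 kcal/mol in the median where a barrier moves by 9.3 kcal/mol (sizes alone), and by 1.8 kcal/mol or less in eight pairs of ten; where the gap is called at B3LYP/def2-SVP, in 317 pairs, the order holds at B3LYP-D3(BJ)/def2-SVP in 227, turns in 8 and is too close to call in 82; this pair is one of those counted. Turning to a further pair of the class, the gap at B3LYP/def2-SVP carries over to B3LYP-D3(BJ)/def2-SVP as it is, within 1.8 kcal/mol in eight cases of ten; the barriers themselves move at least twice as far: 9.3 kcal/mol in the median against 0.6 kcal/mol; these numbers leave aside how near either level comes to the truth. This pair's gap moves by 0.4 kcal/mol, within the 1.8 kcal/mol that eight of ten keep; the pair's order, called at B3LYP/def2-SVP, comes too close to call at B3LYP-D3(BJ)/def2-SVP.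

How often such an estimate holds was counted on some computed cases of the class; for further cases it may hold less often.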